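Let us start from what stands on the board: `C/[N+:4]([CH2-:3])=[CH:6]/[C:2](C)=O.C/[CH:8]=[CH:5]\C=O>>C[N:4]1[CH2:3][C@H:8](C)[C@H:5](C=O)[C@@H:6]1[C:2](C)=O`. The forecaster reasoned that the acetyl group on C6 should draw negative charge onto that end and leave the bare methylene carbon C3 as the more nucleophilic one. Before we follow that thought any further, we read the drawing together. The step drawn here, read from left to right, is a 1,3-dipolar cycloaddition of an azomethine ylide to an alkene. Partner A is `[CH2-:3]/[N+:4](C)=[CH:6]\[C:2](C)=O`, which bears C2, C3, N4 and C6, and partner B is `C/[CH:8]=[CH:5]\C=O`, which bears C5 and C8. Partner A carries an acetyl group on C6 and a methyl group on N4, and C3 is a methylene end. Partner B carries a formyl group on C5 and a methyl group on C8. The product on the right is a five-membered ring with one nitrogen in it. C6-C5 and C3-C8 are the two new bonds, and the saddle point we look at is the exo one.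

Now we go back to the reasoning, slowly. The forecaster reasoned that the formyl group on C5 should polarize the alkene and make C8 the electrophilic site. It concluded that the two polarities should match. It expected C3 to reach for C8 first and the bond between C6 and C5 to trail and form largely past the transition state. On that picture C3-C8 should be clearly the shorter of the two distances at the saddle point.

Then comes the height of the climb. The forecaster reasoned that the acetyl group should raise the barrier over that of a dipole without such a group. It assumed that the cost of bringing the partners together would already be paid in their complex. The forecaster argued that a step forming two sigma bonds at the expense of two pi bonds should release a great deal of free energy. It concluded that the transition state should sit early with the leading bond only partly made and the trailing bond hardly begun.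

We now leave the forecast and take up the calculation, beginning with the geometry of the saddle point. For the bond from the methylene end the optimised structure has C3-C8 at 2.18 Å at the transition state. The forecast of 2.20 Å for C3-C8 is 0.02 Å longer than the calculated value and counts as a hit. The other new bond stands at C6-C5 at 2.68 Å. The forecast of 2.75 Å for C6-C5 is 0.07 Å longer than the calculated value and counts as a hit. Set side by side, C3-C8 at the transition state, 2.18 Å, is shorter than C6-C5, 2.68 Å. In the finished ring we find C3-C8 at 1.56 Å at the product end of the path and C6-C5 at 1.55 Å.

Next we ask how high the saddle point stands. The level is ωB97X-D/def2-TZVP//B3LYP-D3(BJ)/def2-SVP in the gas phase, the energies are given in free energy (low modes after Grimme, 1 atm) and a barrier is counted from the complex of the two partners, unless something else is named. The calculation gives a barrier that comes to 11.6 kcal/mol in free energy (low modes after Grimme, 1 atm) above the complex of the two partners at ωB97X-D/def2-TZVP//B3LYP-D3(BJ)/def2-SVP in the gas phase. The blind forecast of 17.0 kcal/mol for the barrier in free energy (low modes after Grimme, 1 atm) above the complex of the two partners at ωB97X-D/def2-TZVP//B3LYP-D3(BJ)/def2-SVP in the gas phase lies 5.4 kcal/mol over the calculated value. Across the whole step we then have a reaction energy that comes to -34.7 kcal/mol in free energy (low modes after Grimme, 1 atm) between the minima at the two ends of the path at ωB97X-D/def2-TZVP//B3LYP-D3(BJ)/def2-SVP in the gas phase.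

What does each partner spend on reaching the geometry of the saddle point? For partner A we have an electronic distortion energy of partner A of 9.4 kcal/mol at B3LYP-D3(BJ)/def2-SVP in the gas phase. Partner B comes with an electronic distortion energy of partner B of 7.9 kcal/mol at B3LYP-D3(BJ)/def2-SVP in the gas phase. Against these we write on the board an electronic interaction energy of -21.5 kcal/mol between the two distorted partners at the transition state at B3LYP-D3(BJ)/def2-SVP in the gas phase.

Now we can ask how far the bonds have come on the way to the product. By bond order is meant the Wiberg bond order in the IAO basis, by charge the IAO charge, at B3LYP-D3(BJ)/def2-SVP. At the saddle point we find a bond order of 0.38 for C3-C8 at the transition state and a bond order of 0.16 for C6-C5. C3-C8 has made 37% of its change in bond order, and C6-C5 has made 16% of its change in bond order. On average the two forming bonds stand at 27% of their change in bond order. Three bonds of the partners themselves stand at a bond order of 1.49 for C5-C8, a bond order of 1.14 for C6-C2 and a bond order of 1.32 for C3-N4.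

We add the electrons to the board. Partner A has given up 0.17 e of charge at the transition state, and partner B has taken up 0.17 e of charge at the transition state.

Last we follow the whole path from one end to the other. Along the path the bonds change in one stage. Along the path C3-C8 changes before C6-C5. On the place of the saddle point along that path, the blind forecast that the transition state would be early holds: the transition state is early.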